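`C[C:5](=O)[O:9]/[CH:2]=[C:6](/C1OCCO1)[C:1](C)=[O:3]>>C[C:5](=O)[O:3]/[C:1](C)=[C:6](/C1OCCO1)[CH:2]=[O:9]`

`C[C:5](=O)[O:9]/[CH:2]=[C:6](/CC#N)[C:1](C)=[O:3]>>C[C:5](=O)[O:3]/[C:1](C)=[C:6](/CC#N)[CH:2]=[O:9]`

Each of the two reactions drawn here, read from left to right, is a 1,5-shift of an acyl group between the two oxygens of an enol ester of a 1,3-dicarbonyl compound.

One thing changes between the two structures: the group on C6. In the 1,3-dioxolan-2-yl member that group is a five-membered ring with two oxygens, joined through the carbon that lies between them. In the cyanomethyl member it is a methylene carrying a cyano group. The rest is common to both starting materials: an acetate on O9, with C5 as its carbonyl carbon; O9 on the vinyl carbon C2, which bears one hydrogen; and a methyl ketone on C6, with C1 as its carbonyl carbon and O3 as its oxygen. Both reactions carry the acetyl group across the molecule. O3-C5 forms and O9-C5 breaks. C6-C2 drops to a single bond, C1-C6 rises to a double bond, C2-O9 rises to a double bond and O3-C1 drops to a single bond. The changed group stands on C6, the middle atom of the chain O3, C1, C6, C2, O9. C6 keeps its three neighbours, and it lies next to C1 and C2, two atoms along from each oxygen. Each product is an aldehyde at C2, with O9 as its oxygen, and an enol acetate at O3, with the methyl group on C1.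

For either member a barrier is the height above the reactant at its lowest located minimum; at 1.0 kcal/mol or less a gap counts as too close to call; the barriers are given in electronic energy, in the gas phase; no structure is optimised anew for either level: the geometries are those of B3LYP-D3(BJ)/def2-SVP. The 1,3-dioxolan-2-yl member comes to a barrier of 13.0 kcal/mol at B3LYP/def2-SVP, the cyanomethyl member to one of 19.6 kcal/mol; the gap is 6.6 kcal/mol, and the lower barrier is the 1,3-dioxolan-2-yl member's. At B3LYP-D3(BJ)/def2-SVP one finds a barrier of 13.0 kcal/mol for the 1,3-dioxolan-2-yl member and of 18.0 kcal/mol for the cyanomethyl member; the 1,3-dioxolan-2-yl member's is the lower by 5.0 kcal/mol. The barriers move by 0.0 kcal/mol for the 1,3-dioxolan-2-yl member and by -1.6 kcal/mol for the cyanomethyl member between B3LYP/def2-SVP and B3LYP-D3(BJ)/def2-SVP; the gap, the cyanomethyl member's barrier less the 1,3-dioxolan-2-yl member's, goes from +6.6 kcal/mol to +5.0 kcal/mol: a move of 1.6 kcal/mol. For the 311 pairs counted in this class, which 235 reactions make up, barriers move by 0.6 kcal/mol in the median, gaps by 0.2 kcal/mol, each taken without its sign; in eight of ten pairs the gap moves by 1.0 kcal/mol at most; among the 179 pairs with a called gap at B3LYP/def2-SVP the order is the same at B3LYP-D3(BJ)/def2-SVP for 159, the other way round for none and too close to call for 20; the count takes in this pair too. Should a further pair of this class come up, the estimate of the gap at B3LYP-D3(BJ)/def2-SVP is the gap at B3LYP/def2-SVP, to within 1.0 kcal/mol in eight cases of ten; a single barrier is another matter: its median move, 0.6 kcal/mol, is at least twice the gap's, 0.2 kcal/mol; the 1.0 kcal/mol comes from the spread of the gaps' moves and says nothing of the error of either level. For this pair the gap's move is 1.6 kcal/mol: beyond the 1.0 kcal/mol that covers eight cases of ten; the 1,3-dioxolan-2-yl member has the lower barrier at B3LYP/def2-SVP and at B3LYP-D3(BJ)/def2-SVP alike: the order holds.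

How often such an estimate holds was counted on some computed cases of the class; for further cases it may hold less often.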